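A: How high is the barrier in this molecule?

B: Start from the drawing, and the height follows. `C(CC)([C:6]([NH:3][c:4]1c([OH:1])ccc([cH:2]1)NC(/C=C/c1ccccc1)=O)=[O:5])CC`

A: Walk me through it. What moves?

B: The step is a rotation about the carbon-nitrogen bond of an N-aryl amide. Carbonyl carbon C6 holds O5 and a branched pentyl group, and N3 holds H3 and aryl carbon C4. The ring carries a hydroxyl, with oxygen O1, on the carbon beside C4. A second amide, ending in an alkene and a phenyl ring, sits on the ring carbon bonded to C2. The side of O5 is held by C4 at the outset and by H3 at the finish.

A: Where do the geometries and energies come from?

B: A neural network potential named OrbMol v2 provided both geometries and energies.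

A: Before the numbers, give me the forecast, made blind from the drawing and the motion.

B: The forecaster read C6-N3 as the partial double bond of a secondary amide, carried from its usual form to the less favoured one with H3 beside O5. In that end form the aryl ring sat against the branched pentyl group, and the forecaster took the ring to twist out of the amide plane at a cost in strain and conjugation. The start, the forecaster reasoned, held an extra advantage: the hydrogen of the hydroxyl on O1 reached O5 in a hydrogen-bonded ring, with the aryl ring lying almost in the amide plane, and only a weaker contact such as H3 to O1 remained at the end. Those two penalties put the end well above the start, far beyond what a plain anilide pays. For the barrier, the forecaster began from a simple secondary amide, took some height away because the aryl ring competes for the nitrogen lone pair, and added some back for the lost hydrogen bond, allowing that the hydroxyl might partly hold a pyramidal N3 at the saddle. At the saddle the forecaster also saw resonance gone and N3 pyramidal, with C6-N3 stretching.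

A: Now the calculation.

B: The measure is gas-phase electronic energy, from the starting minimum. The molecule crosses a 14.0 kcal/mol barrier. One initial conformer lies behind the barrier. The guess of 17.0 kcal/mol for the barrier lay 3.0 kcal/mol too high. The same path gives a barrier of 15.3 kcal/mol for the way back. Counted from the start, the final form is 1.3 kcal/mol lower. On end minus start the forecaster said 7.0 kcal/mol, which is 8.3 kcal/mol too high.

A: What happens on the axis itself?

B: C6-N3 moves from 1.37 Å at the outset to 1.46 Å at the top and to 1.38 Å at the finish. On the axis at the transition state the forecaster named 1.44 Å, which is 0.02 Å too short. The angle sum at N3 is 359° at the outset, about 340° at the top and 357° at the finish. At the top C6-O5 stands at 1.20 Å; it is 1.21 Å at the outset and 1.22 Å at the finish.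

A: How do the neighbours of the axis sit during the turn?

B: Two torsions follow them. At the top the torsion O5-C6-N3-H3 comes to 68°; it is about -170° at the outset and about 15° at the finish. The torsion angle O5-C6-N3-C4 reads -60° at the top, against about 0° at the outset and about 170° at the finish. At the top C4 and H3 straddle the carbonyl plane and lean toward O5.

A: Does the aryl ring stay put?

B: The group joined through N3-C4 turns as well. At the top the twist about N3-C4 (zero when flat) comes to about 40°; it is about 65° at the outset and about 60° at the finish. The forecaster had the aryl ring almost in the amide plane at the start, but in this conformer it starts more twisted than that. At the outset the contact H3···O1 is 3.5 Å, at the top 2.2 Å, at the finish 2.5 Å.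

A: What did the source learn from?

B: The potential imitates ωB97M-V/def2-TZVPD.

A: Is this the whole picture of the turn?

B: Only one of the two paths over the top was computed.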